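`C[CH:3](/[N:4]=[CH:7]\N)[CH:1](N)[NH2:2]`

Note to self on the ring where everything happens: at the saddle point the reacting atoms C1, N2, H2, C7, N4 and C3 form a ring of six atoms. The starting molecule is `C[CH:3](/[N:4]=[CH:7]\N)[CH:1](N)[NH2:2]`. C3 carries a methyl group, the imine nitrogen N4 and the carbon C1. C1 bears two amino groups, and one of them is N2 with the hydrogen H2. On the other side N4 is double-bonded to C7, which has an amino group of its own.

Reading the bonds around that ring: N2-H2 breaks and C7-H2 forms, so H2 moves from nitrogen to carbon. C1-C3 breaks, which splits the molecule into two fragments. C1-N2 rises to a double bond, C3-N4 rises to a double bond, and C7-N4 drops to a single bond. The fragments are `[H]/N=C\N` and `C/C=N/CN`.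

The saddle point and the minima on both sides were optimised at B3LYP-D3(BJ)/def2-SVP; each of the other levels is a single point on those geometries. For the bookkeeping, energies are given in electronic energy at B3LYP-D3(BJ)/def2-SVP in the gas phase, unless something else is named, and a barrier is counted from the minimum at the reactant end of the path.

Open questions for later. What does the dispersion term do to the barrier? What does going to each of the two other levels do to it? How high is the barrier at each level?

Dispersion term to start with: at B3LYP-D3(BJ)/def2-SVP, in electronic energy, the D3(BJ) dispersion term moves the barrier, counted from the minimum at the reactant end of the path, by 0.6 kcal/mol, which counts as about the same. Next level: going from B3LYP-D3(BJ)/def2-SVP to M06-2X/def2-TZVP//B3LYP-D3(BJ)/def2-SVP, in electronic energy in the gas phase, raises the barrier, counted from the minimum at the reactant end of the path, by 8.2 kcal/mol. And then going from B3LYP-D3(BJ)/def2-SVP to ωB97M-V/def2-TZVP//B3LYP-D3(BJ)/def2-SVP, in electronic energy in the gas phase, raises the barrier, counted from the minimum at the reactant end of the path, by 10.3 kcal/mol.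

Now the barriers themselves, same order of levels: the barrier in electronic energy above the minimum at the reactant end of the path in the gas phase, always with the saddle point and the minima on both sides as optimised at B3LYP-D3(BJ)/def2-SVP, comes to 46.4 kcal/mol at B3LYP-D3(BJ)/def2-SVP, 47.0 kcal/mol at B3LYP/def2-SVP, 54.6 kcal/mol at M06-2X/def2-TZVP and 56.7 kcal/mol at ωB97M-V/def2-TZVP.

Reaction energies get their own paragraph. The geometry's own level yields a reaction energy in electronic energy between the minima at the two ends of the path at B3LYP-D3(BJ)/def2-SVP in the gas phase that comes to 8.7 kcal/mol. With the dispersion term left out the calculation has a reaction energy in electronic energy between the minima at the two ends of the path at B3LYP/def2-SVP//B3LYP-D3(BJ)/def2-SVP in the gas phase that comes to 6.6 kcal/mol. The next single point comes with a reaction energy in electronic energy between the minima at the two ends of the path at M06-2X/def2-TZVP//B3LYP-D3(BJ)/def2-SVP in the gas phase that comes to 11.2 kcal/mol. The remaining single point returns a reaction energy in electronic energy between the minima at the two ends of the path at ωB97M-V/def2-TZVP//B3LYP-D3(BJ)/def2-SVP in the gas phase that comes to 10.8 kcal/mol.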